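`COc1cccc(-c2ccc[c:6]([N:8]=[N+:7]=[N-:9])[n:4]2)c1>>COc1cccc(-c2ccc[c:6]3[n:8][n:7][n:9][n:4]23)c1`

`c1cc(-c2ccoc2)[n:4][c:6]([N:8]=[N+:7]=[N-:9])c1>>c1cc(-c2ccoc2)[n:4]2[n:9][n:7][n:8][c:6]2c1`

The pair shown is made of two reactions of a single class: each time, from left to right as drawn, an azide-tetrazole ring closure.

The 3-methoxyphenyl member and the 3-furyl member share their core: on the left-hand side of each stands a six-membered ring of five carbons and one nitrogen, and that ring bears an azide chain. The ring nitrogen is N4. The chain is attached through N8 to C6, the ring carbon bonded to N4, and runs on through N7 to the end atom N9. The right-hand side of each is a fused bicycle of a six-membered ring and a five-membered ring, and the five-membered ring holds four nitrogens and one carbon. Its atoms are C6, N8, N7, N9 and N4, with C6 and N4 shared by the two rings. The new bond is N4-N9, which closes this ring, and no bond is drawn as breaking. C6-N8 gains double-bond character. The one group that is changed stands on the second ring carbon bonded to N4, next to an atom whose bonds change, and it stands there on both sides of the arrow. In the 3-methoxyphenyl member it is a benzene ring with a methoxy group meta to the point of attachment. In the 3-furyl member it is a furan ring joined through a carbon that is not bonded to the oxygen.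

Lower means more negative or less positive, and a lower member is named only where the two differ by more than 1.0 kcal/mol; gas phase and electronic energy are common to the four reaction energies; one definition serves both members: right-hand side less left-hand side, taken between the reactant and the product, each at its lowest located minimum; reactants and products keep the structures optimised at B3LYP-D3(BJ)/def2-SVP, at whichever level their energy is computed.

The 3-methoxyphenyl member has a reaction energy of 2.8 kcal/mol at B3LYP-D3(BJ)/def2-SVP, the 3-furyl member one of 0.0 kcal/mol; the difference comes to 2.8 kcal/mol, and the lower value belongs to the 3-furyl member.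

At B3LYP-D3(BJ)/def2-TZVP the reaction energy of the 3-methoxyphenyl member is 2.4 kcal/mol and that of the 3-furyl member 0.3 kcal/mol: a difference of 2.1 kcal/mol, and the 3-furyl member lies lower.

The difference, the 3-furyl member's reaction energy less the 3-methoxyphenyl member's, is what a formal exchange would cost or give: the 3-furyl member's reaction forwards together with the 3-methoxyphenyl member's backwards.

From B3LYP-D3(BJ)/def2-SVP to B3LYP-D3(BJ)/def2-TZVP, -0.4 kcal/mol is the shift of the 3-methoxyphenyl member's reaction energy and +0.3 kcal/mol that of the 3-furyl member's; with its sign, the difference is -2.8 kcal/mol before and -2.1 kcal/mol after the change, 0.7 kcal/mol apart.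

For this class the count runs over 447 pairs, which draw on 391 reactions: a reaction energy shifts by 0.1 kcal/mol in the median, a difference by 0.1 kcal/mol (sizes only); eight in ten differences change by 0.3 kcal/mol at most; 162 pairs can be ranked at B3LYP-D3(BJ)/def2-SVP, and at B3LYP-D3(BJ)/def2-TZVP the ranking is unchanged in 153, reversed in none and lost, as too close, in 9; this pair was itself counted for the class.

Given a further pair from this class, the difference at B3LYP-D3(BJ)/def2-SVP serves as the estimate at B3LYP-D3(BJ)/def2-TZVP, to within 0.3 kcal/mol eight times out of ten; in 153 of the 162 ranked pairs the lower member stays the same; in this class one reaction energy alone shifts no more than a difference changes: 0.1 kcal/mol against 0.1 kcal/mol in the median; the accuracy of either level is not what these counts test.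

This pair's own difference changes by 0.7 kcal/mol between the two settings, outside the rule's 0.3 kcal/mol; the ranking is the same both times: the 3-furyl member lies lower at B3LYP-D3(BJ)/def2-SVP and at B3LYP-D3(BJ)/def2-TZVP.

How often such an estimate holds was counted on some computed cases of the class; for further cases it may hold less often.

The reaction energies are better taken from ωB97M-V/def2-TZVP, which on the same geometries gives -3.0 kcal/mol for the 3-methoxyphenyl member and -4.7 kcal/mol for the 3-furyl member. In electronic energy each step is therefore downhill, not uphill.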